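Let's begin with the ring of atoms in which the bonds change: at the saddle point of `N#Cc1ccc([N:1]=[N+:6]=[N-:4])cc1.C/[CH:5]=[CH:9]\OC(F)(F)F>>C[C@H:5]1[N:4]=[N:6][N:1](c2ccc(C#N)cc2)[C@H:9]1OC(F)(F)F`, the reacting atoms N1, N6, N4, C5 and C9 form a ring of five. As drawn, from left to right, this step is a 1,3-dipolar cycloaddition of an azide to an alkene. What can you read off the drawing? The azide is a chain of three nitrogens with N6 in the middle. N1 carries the aryl ring with its cyano group, and N4 stands at the other end of the chain. In the alkene, C5 bears the methyl group and C9 bears the trifluoromethoxy group.

Which atom meets which? N1 meets C9, and N4 meets C5. Two bonds form: N1-C9 and N4-C5. C9-C5 drops to a single bond, and N1-N6 drops to a single bond. In the product, N1 keeps its aryl ring and is bonded to both N6 and C9, while N4 is bonded to both N6 and C5.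

Where do the structures come from? The saddle point and the minima on both sides were optimised at B3LYP-D3(BJ)/def2-SVP, and every other level you meet here is a single point on those structures. Two questions stay open. How high is the barrier at each level? And how large is the reaction energy at each level?

One convention comes before any number: energies are given in electronic energy at B3LYP-D3(BJ)/def2-SVP in the gas phase and a barrier is counted from the separated molecules, unless something else is named. Take the climb for this step: the calculation finds a barrier that comes to 14.2 kcal/mol in electronic energy above the separated molecules at B3LYP-D3(BJ)/def2-SVP in the gas phase. Across the whole step, you have a -30.8 kcal/mol reaction energy in electronic energy between the separate, relaxed molecules of the two sides at B3LYP-D3(BJ)/def2-SVP in the gas phase.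

Now turn to the next level on your list. How high is the climb there? On the same geometries, you get a barrier that comes to 22.1 kcal/mol in electronic energy above the separated molecules at B3LYP/def2-SVP//B3LYP-D3(BJ)/def2-SVP in the gas phase. Across the whole step, you now read a -22.8 kcal/mol reaction energy in electronic energy between the separate, relaxed molecules of the two sides at B3LYP/def2-SVP//B3LYP-D3(BJ)/def2-SVP in the gas phase. What does the dispersion term do to the climb? At B3LYP-D3(BJ)/def2-SVP, in electronic energy, the D3(BJ) dispersion term lowers the barrier, counted from the separated molecules, by 7.9 kcal/mol.

One level remains. What does it give you? The climb comes out as a barrier that comes to 18.7 kcal/mol in electronic energy above the separated molecules at ωB97X-D/def2-SVP//B3LYP-D3(BJ)/def2-SVP in the gas phase. Across the whole step, you find a -37.5 kcal/mol reaction energy in electronic energy between the separate, relaxed molecules of the two sides at ωB97X-D/def2-SVP//B3LYP-D3(BJ)/def2-SVP in the gas phase. And how far does that barrier lie from the one at the geometry's own level? With B3LYP-D3(BJ)/def2-SVP as the reference, ωB97X-D/def2-SVP//B3LYP-D3(BJ)/def2-SVP gives a barrier, counted from the separated molecules, that is 4.5 kcal/mol higher, in electronic energy in the gas phase.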